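In `CC[C@:11]12[N:6]=[N:8][C@H:7]([N:2]=[N:1]1)[C:10](C)=[CH:4]2>>CC[c:11]1[n:6][n:8][cH:7][c:10](C)[cH:4]1.[N:2]#[N:1]` two bonds have to break, C11-N1 and N2-C7, and none is drawn as forming. As drawn, from left to right, this step is a retro-Diels-Alder loss of dinitrogen from the bicyclic adduct of an azine and an alkyne. C11 and C7 are the bridgeheads of the bicycle, and three two-atom bridges join them: N1 and N2, N6 and N8, C4 and C10. The ethyl group stands on C11, the methyl group on C10. With C11-N1 and N2-C7 broken, N1 and N2 leave as dinitrogen, and C11, N6, N8, C7, C10 and C4 remain as a six-membered ring. This step has one saddle point, and its height can be quoted in several ways. How high is it in bare electronic energy? What does each further kind of energy make of the same point? How far do other levels on the same geometries move it, and what does a continuum medium do? Where does the step end?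

A convention comes before any number: unless something else is named, an energy here is an electronic energy at ωB97M-V/def2-TZVP on geometries from B3LYP-D3(BJ)/def2-SVP in the gas phase and a barrier is counted from the reactant at its lowest located minimum. For the bare electronic energy, the calculation finds a 2.0 kcal/mol barrier at ωB97M-V/def2-TZVP//B3LYP-D3(BJ)/def2-SVP in the gas phase, in electronic energy, above the reactant at its lowest located minimum. Zero-point energy enters with a 1.3 kcal/mol barrier at ωB97M-V/def2-TZVP//B3LYP-D3(BJ)/def2-SVP in the gas phase, in electronic energy with zero-point energy, above the reactant at its lowest located minimum. Enthalpy brings a 1.2 kcal/mol barrier at ωB97M-V/def2-TZVP//B3LYP-D3(BJ)/def2-SVP in the gas phase, in enthalpy, above the reactant at its lowest located minimum. The free energy stands at a 1.2 kcal/mol barrier at ωB97M-V/def2-TZVP//B3LYP-D3(BJ)/def2-SVP in the gas phase, in free energy (harmonic, 1 atm), above the reactant at its lowest located minimum. Treating the low modes gives a 1.2 kcal/mol barrier at ωB97M-V/def2-TZVP//B3LYP-D3(BJ)/def2-SVP in the gas phase, in free energy (low modes after Grimme, 1 atm), above the reactant at its lowest located minimum. The standard state of a free energy is the reference concentration or pressure at which every species is taken to stand. Referred to a concentration, the harmonic free energy comes to a 1.2 kcal/mol barrier at ωB97M-V/def2-TZVP//B3LYP-D3(BJ)/def2-SVP in the gas phase, in free energy (harmonic, 1 M), above the reactant at its lowest located minimum. With the treated low modes, the calculation has a 1.2 kcal/mol barrier at ωB97M-V/def2-TZVP//B3LYP-D3(BJ)/def2-SVP in the gas phase, in free energy (low modes after Grimme, 1 M), above the reactant at its lowest located minimum. The level of the geometries allows the same comparison as a shift. At B3LYP-D3(BJ)/def2-SVP in the gas phase, free energy (harmonic, 1 atm) in place of electronic energy moves the barrier, counted from the reactant at its lowest located minimum, by 0.8 kcal/mol: the two values count as about the same.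

Now the geometries stay fixed while the functional and basis set change. With the saddle point and the minima on both sides kept as optimised at B3LYP-D3(BJ)/def2-SVP, the barrier in electronic energy above the reactant at its lowest located minimum in the gas phase comes to 1.3 kcal/mol at B3LYP-D3(BJ)/def2-SVP, 1.6 kcal/mol at M06-2X/6-311+G(d,p), 1.6 kcal/mol at M06-2X/def2-TZVP, 2.0 kcal/mol at PBE0-D3(BJ)/def2-TZVP and 2.0 kcal/mol at ωB97M-V/def2-TZVP. Each of these can also be set against the level of the geometries. Taking the functionals in turn, in electronic energy in the gas phase, the change from B3LYP-D3(BJ)/def2-SVP to M06-2X/6-311+G(d,p)//B3LYP-D3(BJ)/def2-SVP moves the barrier, counted from the reactant at its lowest located minimum, by 0.3 kcal/mol: the two values count as about the same. With the other basis set, in electronic energy in the gas phase, the change from B3LYP-D3(BJ)/def2-SVP to M06-2X/def2-TZVP//B3LYP-D3(BJ)/def2-SVP moves the barrier, counted from the reactant at its lowest located minimum, by 0.3 kcal/mol: the two values count as about the same. Next, in electronic energy in the gas phase, the change from B3LYP-D3(BJ)/def2-SVP to PBE0-D3(BJ)/def2-TZVP//B3LYP-D3(BJ)/def2-SVP moves the barrier, counted from the reactant at its lowest located minimum, by 0.7 kcal/mol: the two values count as about the same.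

Two continuum models enter last, in two media each. For the conductor-like model, the barrier, counted from the reactant at its lowest located minimum, moves by 0.0 kcal/mol on the way from the gas phase into a conductor-like polarizable continuum model of acetonitrile, at B3LYP-D3(BJ)/def2-SVP, in electronic energy: the two values count as about the same, and the barrier, counted from the reactant at its lowest located minimum, moves by 0.0 kcal/mol on the way from the gas phase into a conductor-like polarizable continuum model of toluene, at B3LYP-D3(BJ)/def2-SVP, in electronic energy: the two values count as about the same. For the second model, the barrier, counted from the reactant at its lowest located minimum, moves by 0.3 kcal/mol on the way from the gas phase into the SMD (solvation model based on density) continuum model of acetonitrile, at B3LYP-D3(BJ)/def2-SVP, in electronic energy: the two values count as about the same, and the barrier, counted from the reactant at its lowest located minimum, moves by 0.3 kcal/mol on the way from the gas phase into the SMD (solvation model based on density) continuum model of toluene, at B3LYP-D3(BJ)/def2-SVP, in electronic energy: the two values count as about the same.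

The path ends with a reaction energy of -62.0 kcal/mol at B3LYP-D3(BJ)/def2-SVP in the gas phase, in electronic energy, between the minima at the two ends of the path. The step has a reaction energy of -63.2 kcal/mol at ωB97M-V/def2-TZVP//B3LYP-D3(BJ)/def2-SVP in the gas phase, in electronic energy, between the minima at the two ends of the path.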